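Which bonds change in this step, and between which atoms?

Let us begin with the drawing and the groups at the reacting atoms: `CN=[C:9]=[N:1]C.Fc1ccc([C:8](=[O:2])[OH:4])cc1>>C/N=[C:9](/[NH:1]C)[O:2][C:8](c1ccc(F)cc1)=[O:4]`. On the left, the carbodiimide `CN=[C:9]=[N:1]C` has C9 at its centre, with one double bond to N1 and another to a second nitrogen, and each of these two nitrogens carries a methyl group. Beside it stands the carboxylic acid `[O:2]=[C:8]([OH:4])c1ccc(F)cc1`. Its carboxyl carbon C8 bears a para-fluorophenyl ring, the doubly bonded O2 and the singly bonded O4, and H4 sits on O4.

The step drawn here, read from left to right, is an addition of a carboxylic acid to a carbodiimide over a ring of six, giving the O-acylisourea.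

Now take the right-hand side, the single molecule `C/N=[C:9](/[NH:1]C)[O:2][C:8](=[O:4])c1ccc(F)cc1`. C9 has three neighbours there: O2, N1 and the second nitrogen, the one doubly bonded to it. N1 bears its methyl group and the former H4. C8 bears the para-fluorophenyl ring and both oxygens, and O2 bridges C8 and C9.

Two bonds are new on this side. N1-H4 forms as H4 passes from O4 to N1, and C9-O2 forms between the central carbon of the carbodiimide and an oxygen of the acid. O4-H4 breaks. The oxygen that bonds to C9 and the oxygen that gives up H4 are different atoms of the carboxyl group. The drawing also shows changes in bond type. N1-C9 drops to a single bond. O2-C8 drops to a single bond. C8-O4 rises to a double bond.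

Only the level of the energy changes: the geometries are those of B3LYP-D3(BJ)/def2-SVP; the comparison is of electronic energies in the gas phase; a reaction energy is the difference between the separate, relaxed molecules of the two sides. For this step the calculation gives a reaction energy of -21.0 kcal/mol at B3LYP-D3(BJ)/def2-SVP and of -18.8 kcal/mol at ωB97M-V/def2-TZVP, a shift of +2.2 kcal/mol. Over 49 counted steps of this class, the median shift is +2.3 kcal/mol, with eight of ten between +2.0 kcal/mol and +3.1 kcal/mol; this step is among those counted and lies inside that span. With a further step of this class in hand, add 2.3 kcal/mol to its reaction energy at B3LYP-D3(BJ)/def2-SVP to estimate the one at ωB97M-V/def2-TZVP, with a margin of 0.8 kcal/mol (how far the span above reaches from its median); what the margin covers is the shift's spread among the counted steps, not the error of either level. For this step the rule yields -21.0 kcal/mol plus 2.3 kcal/mol, that is -18.7 kcal/mol; the value computed at ωB97M-V/def2-TZVP is -18.8 kcal/mol; the difference, 0.1 kcal/mol, is inside the margin.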